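`FC(F)(F)[C:1]#[N+:5][O-:7].C[C:4](C)=[CH:9]C(=O)C(F)(F)F`

Groups first, straight off the drawing. C1 carries a trifluoromethyl group and is joined to N5, which is joined to O7. C4 carries two methyl groups. C9 carries one hydrogen and a carbonyl group, and that carbonyl bears a second trifluoromethyl group. The whole step as drawn: `FC(F)(F)[C:1]#[N+:5][O-:7].C[C:4](C)=[CH:9]C(=O)C(F)(F)F>>C[C:4]1(C)[C:1](C(F)(F)F)=[N:5][O:7][C@H:9]1C(=O)C(F)(F)F`. The step drawn here, read from left to right, is a 1,3-dipolar cycloaddition of a nitrile oxide to an alkene. Partner A is `[O-:7][N+:5]#[C:1]C(F)(F)F`, which bears C1, N5 and O7, and partner B is `C[C:4](C)=[CH:9]C(=O)C(F)(F)F`, which bears C4 and C9.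

Bookkeeping from the drawing: two bonds form, C1-C4 and O7-C9, and these close a five-membered ring of C1, N5, O7, C9 and C4. C4-C9 drops to a single bond. C1-N5 is drawn triple on the left and double on the right.

Now the forecast, from the structures alone. The forecaster reasoned that C1 and its trifluoromethyl group must approach a fully substituted carbon at C4. It reasoned that repulsion between that group and the two methyl groups should stretch C1-C4, and that this bond should lag. The forecaster expected O7-C9 to be clearly the more advanced bond, since C9 should have less in its way and, it mistakenly supposed, should benefit from the polarization of the alkene, which in fact makes C4, not C9, the electrophilic end. It guessed C1-C4 as the long contact at the transition state and O7-C9 as the short one. The forecaster argued that tightening two partners into a ring should cost free energy, and that the fully substituted C4 should add a further penalty.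

On to the saddle point. The optimised structure has C1-C4 at 2.14 Å and O7-C9 at 2.40 Å at the transition state. For comparison, the finished ring has C1-C4 at 1.52 Å at the product end of the path and O7-C9 at 1.44 Å. The blind forecast of 2.50 Å for C1-C4 at the transition state turned out 0.36 Å too long. On the oxygen side, the forecast of 2.02 Å for O7-C9 turned out 0.38 Å too short. The mode along the path comes with a single imaginary frequency of 382i cm-1, and of the stretching of the two forming bonds in the imaginary mode, C1-C4 makes up 68%.

How far has each new bond got? Note the convention: by bond order is meant the Wiberg bond order in the IAO basis, by charge the IAO charge, at B3LYP-D3(BJ)/def2-SVP. The bond order of C1-C4 at the transition state, 0.34, is larger than that of O7-C9, 0.19. C1-C4 has made 36% of its change in bond order at the transition state, and O7-C9 has made 20% of its change in bond order. The old framework at this point carries a bond order of 2.04 for C1-N5 and a bond order of 1.46 for C4-C9. As for the sequence, along the path O7-C9 lags behind C1-C4. The blind forecast that O7-C9 would be further along than C1-C4 at the transition state does not hold: at the transition state, O7-C9 is less advanced than C1-C4.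

Where on the path does this point lie? The transition state is early, and the path runs in one stage.

Next, how high is the climb? Convention again, for later me: what follows is free energy (harmonic, 1 atm) at M06-2X/def2-TZVP on geometries from B3LYP-D3(BJ)/def2-SVP in the gas phase, with each barrier counted from the complex of the two partners, wherever nothing else is named. The calculation arrives at a 24.6 kcal/mol barrier in free energy (harmonic, 1 atm) above the complex of the two partners at M06-2X/def2-TZVP//B3LYP-D3(BJ)/def2-SVP in the gas phase. The blind forecast of 26.0 kcal/mol for the barrier in free energy (harmonic, 1 atm) above the complex of the two partners at M06-2X/def2-TZVP//B3LYP-D3(BJ)/def2-SVP in the gas phase turned out 1.4 kcal/mol too high, which counts as a hit.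

What does bending each partner into shape cost? The electronic distortion energy of partner B at B3LYP-D3(BJ)/def2-SVP in the gas phase, 8.2 kcal/mol, is smaller than that of partner A, 19.0 kcal/mol. The split of the electronic barrier: the 19.0 kcal/mol of electronic energy to distort partner A, the 8.2 kcal/mol of electronic energy to distort partner B and the electronic interaction energy of -18.7 kcal/mol between them add up to the barrier of 8.5 kcal/mol in electronic energy above the separated molecules at B3LYP-D3(BJ)/def2-SVP in the gas phase.

And where does the step end? The path finishes with a reaction energy that comes to -31.6 kcal/mol in free energy (harmonic, 1 atm) between the minima at the two ends of the path at M06-2X/def2-TZVP//B3LYP-D3(BJ)/def2-SVP in the gas phase.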